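`C[C:4]([CH3:1])=[C:6](C)[C:9](c1cccc(F)c1)=[O:7]`

How does H1 get from the methyl group over to the carbonyl oxygen in this ketone, and how high is the climb?

Let us start with what hangs on the reacting atoms. C1 is a methyl carbon on C4, and H1 is one of its hydrogens. C4 carries a second methyl group and is double-bonded to C6. C6 carries a methyl group of its own and is joined to C9, the carbonyl carbon, which holds O7 and a phenyl ring with fluorine in the meta position. Here is the step as drawn: `C[C:4]([CH3:1])=[C:6](C)[C:9](c1cccc(F)c1)=[O:7]>>C[C:4](=[CH2:1])/[C:6](C)=[C:9](/c1cccc(F)c1)[OH:7]`. Read the two sides against each other. H1-O7 forms and H1-C1 breaks. C1-C4 and C6-C9 rise to double bonds, and C4-C6 and C9-O7 drop to single bonds.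

The step drawn here, read from left to right, is a [1,5] sigmatropic shift of hydrogen from a methyl group, cis to the carbonyl group, to the oxygen of an enone or enal, giving a dienol.

Before any numbers, think about what one might foresee from the drawing alone. The forecaster, mistaking the allylic C1 methyl for an unactivated one, judged the step to be thermally demanding because a strong carbon-hydrogen bond there would have to break and the dienol would be less stable than the ketone. The forecaster reasoned that such an endothermic step would have a late transition state, with the hydrogen already closer to oxygen than to carbon. The forecaster argued that H1-C1 would stretch first and that H1-O7 would finish forming only past the midpoint. One continuous stage through one transition state was also expected.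

Now we can walk along the path. To read its energies, keep in mind that what follows is electronic energy at B3LYP-D3(BJ)/def2-SVP in the gas phase, with each barrier counted from the minimum at the reactant end of the path, wherever nothing else is named. By bond order is meant the Wiberg bond order in the IAO basis.

Take H1 and its two partners, C1 and O7: 2% of the way along the stretch of the path in which the bonds change, the electronic energy at B3LYP-D3(BJ)/def2-SVP in the gas phase lies 9.8 kcal/mol above the minimum at the reactant end of the path; H1-O7 measures 1.87 Å (bond order 0.04), H1-C1 measures 1.10 Å (0.89).

Where does the transition state lie? The transition state is reached at 45% of the stretch of the path in which the bonds change.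

How do the two bonds to H1 stand against each other there? At the transition state, H1-C1 and H1-O7 are about equally far along. H1-C1 is half changed at 43% of the stretch of the path in which the bonds change, and H1-O7 is half changed at 45% of that stretch. On the sequence: the blind forecast that H1-C1 would change before H1-O7 along the path stays open: the calculation does not settle it. The blind forecast that the transition state would be late does not hold: at the transition state the two forming and breaking bonds stand, on average, at 54% of their change in bond order; under 40% counts as early and over 60% as late, so it is central; the per cent of the stretch measures something else, the place on the way. As for the shape of the path, the blind forecast that the path would run in one stage holds: the path has a single stage.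

How high is that transition state? The calculation gives a barrier that comes to 31.8 kcal/mol above the minimum at the reactant end of the path, in electronic energy at ωB97M-V/def2-TZVP//B3LYP-D3(BJ)/def2-SVP in the gas phase. Beside it stands a barrier that comes to 27.8 kcal/mol above the minimum at the reactant end of the path, in electronic energy at B3LYP-D3(BJ)/def2-SVP in the gas phase. The blind forecast of 38.0 kcal/mol for the barrier in electronic energy above the minimum at the reactant end of the path at B3LYP-D3(BJ)/def2-SVP in the gas phase lies 10.2 kcal/mol over the calculated value.

Let us come back to H1, C1 and O7 once more: 98% of the way along the stretch of the path in which the bonds change, the electronic energy at B3LYP-D3(BJ)/def2-SVP in the gas phase lies 15.8 kcal/mol above the minimum at the reactant end of the path; H1-O7 measures 0.98 Å (bond order 0.76), H1-C1 measures 1.86 Å (0.07). The path goes on beyond the point at 98% of that stretch: the energy there is still 4.6 kcal/mol above the minimum at the product end of the path. The step as a whole comes with a reaction energy of 11.2 kcal/mol between the minima at the two ends of the path, in electronic energy at B3LYP-D3(BJ)/def2-SVP in the gas phase.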